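Which bonds change in the step `C[C:8]#[N+:5][CH2-:2].C[C:1]#[C:9]C1CCCC1>>C[C:8]1=[N:5][CH2:2][C:9](C2CCCC2)=[C:1]1C`, and where does its barrier stand among those of its class? The first reactant carries a methyl group on C8 and two hydrogens on C2, with N5 between these two carbons. C8 is triple-bonded to N5, N5 bears the formal positive charge, and C2 bears the formal negative charge. The second reactant is an alkyne with a methyl group on C1 and a cyclopentyl group on C9. As drawn, from left to right, this step is a 1,3-dipolar cycloaddition of a nitrile ylide to an alkyne. Two bonds form: C8-C1 joins the two carbons that bear methyl groups, and C2-C9 joins the methylene end of the ylide to the alkyne carbon that bears the cyclopentyl group. C1-C9 drops to a double bond. The product holds a new five-membered ring of four carbons and one nitrogen. In that ring N5 is neutral and double-bonded to C8, and C2 is a methylene carbon between N5 and C9. Counted from the complex of the two partners: electronic energies, gas phase, geometries from B3LYP-D3(BJ)/def2-SVP throughout. At B3LYP-D3(BJ)/def2-SVP this step's barrier is 12.7 kcal/mol, at B3LYP-D3(BJ)/def2-TZVP 13.5 kcal/mol: a move by +0.8 kcal/mol. For that change the class's median is +0.4 kcal/mol over 42 steps computed alike; eight of ten lie between -0.2 kcal/mol and +0.6 kcal/mol; this step lies over the upper end of that span. In the median the class hardly moves, by +0.4 kcal/mol: what matters is the allowance; for a next step of this class computed alike, add the class's median to its barrier at B3LYP-D3(BJ)/def2-SVP and allow 0.6 kcal/mol either way for the barrier at B3LYP-D3(BJ)/def2-TZVP: in the class itself that held for eight of ten or more of the steps. Taken as it is, this step's barrier at B3LYP-D3(BJ)/def2-SVP misses the one at B3LYP-D3(BJ)/def2-TZVP by 0.8 kcal/mol; adding the median gives 13.1 kcal/mol and leaves 0.4 kcal/mol: within the allowance; the allowance is the greater distance from the median to an end of the span, so a step past the end nearer the median may still lie within it. The 42 steps counted include this step.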